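Here is the step on the board, and I want your eyes on it: `CC(=O)O[C@@H]1C[C@@:4]2(C)[N:1]=[CH:7][C@@H:3]1[N:9]=[N:2]2>>CC(=O)O[C@@H]1C[C:4](C)=[N:1][CH:7]=[CH:3]1.[N:9]#[N:2]`. The forecaster thought that C4-N2 and N9-C3 would break together and let dinitrogen go. As drawn, from left to right, this step is a retro-Diels-Alder loss of dinitrogen from the bicyclic adduct of an azine and an alkene.

What can you read off the drawing? C4 carries the methyl group and is bonded to N1 and N2. C3 is bonded to N9 and C7. On the left, N2 and N9 are joined by a double bond, and so are N1 and C7. On the right, you find double bonds between C4 and N1 and between C3 and C7, and the two nitrogens leave as a free molecule with a triple bond.

Now put yourself in the forecaster's place. How should the energy of the step look? The forecaster reasoned that a triple bond in a free diatomic and a conjugated ring would replace two carbon-nitrogen single bonds and a weaker nitrogen-nitrogen double bond. It concluded that the loss of dinitrogen should be strongly downhill. From that release of energy it expected a transition state early on the path. The forecaster also reasoned that the barrier should benefit from the same release.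

Would the two breaking bonds behave alike? The forecaster judged that they would differ. It expected the methyl group and conjugation into the forming double bond to N1 to stabilise the developing character at C4 as C4-N2 lengthened. It expected N9-C3, at the carbon next to C7, to lag, and it pictured a transition state with C4-N2 stretched considerably more than N9-C3.

Time to open the calculation. Unless something else is named, an energy here is an electronic energy at ωB97M-V/def2-TZVP on geometries from B3LYP-D3(BJ)/def2-SVP in the gas phase, and a barrier is counted from the minimum at the reactant end of the path. Start with the whole step, where you get a reaction energy in electronic energy between the minima at the two ends of the path at ωB97M-V/def2-TZVP//B3LYP-D3(BJ)/def2-SVP in the gas phase that comes to -38.3 kcal/mol.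

How high is the pass on the way there? The step has a barrier in electronic energy above the minimum at the reactant end of the path at ωB97M-V/def2-TZVP//B3LYP-D3(BJ)/def2-SVP in the gas phase that comes to 9.8 kcal/mol. The blind forecast of 26.0 kcal/mol for the barrier in electronic energy above the minimum at the reactant end of the path at ωB97M-V/def2-TZVP//B3LYP-D3(BJ)/def2-SVP in the gas phase was 16.2 kcal/mol too high.

Now take the bonds one at a time. For C4-N2, the optimised structures show a C4-N2 distance of 1.52 Å at the reactant end of the path and a C4-N2 distance of 1.80 Å at the transition state. The forecast of 2.25 Å for C4-N2 was 0.45 Å too long.

And the other bond? Here you read an N9-C3 distance of 1.51 Å at the reactant end of the path and an N9-C3 distance of 1.83 Å at the transition state. The forecast of 1.95 Å for N9-C3 was 0.12 Å too long, which counts as a hit. Put the two on one line, and C4-N2 at the transition state, 1.80 Å, and N9-C3, 1.83 Å, are about the same.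

What do the electrons say? Charges are IAO charges and bond orders are Wiberg bond orders in the IAO basis, at B3LYP-D3(BJ)/def2-SVP. The bond order of C4-N2 at the transition state, 0.58, and that of N9-C3, 0.58, are about the same. In the ring that stays, you find C4-N1 with a bond order of 1.24 at the transition state, C3-C7 with a bond order of 1.23 and C7-N1 with a bond order of 1.59. The departing nitrogen pair shows N2-N9 with a bond order of 2.33.

Does one bond run ahead of its partner? Along the path N9-C3 and C4-N2 change together, and the path has a single stage. The calculation also records a synchronicity of 0.98 at the transition state, and at the transition state, N9-C3 and C4-N2 are about equally far along. The forecast that N9-C3 would lag, with C4-N2 stretched considerably more, does not hold.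

So how far along the path are you at the saddle point? C4-N2 stands at 37% of its change in bond order at the transition state, and N9-C3 stands at 38% of its change in bond order. On average the two breaking bonds stand at 37% of their change in bond order. The blind forecast that the transition state would be early holds: this is an early transition state.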